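At the reactant end of the path the bonds stand as drawn on the left of `O=[S:7]1CCC1.O=[N+]([O-])c1ccc([C:8](=[O:2])[O:4][OH:9])cc1>>O=[S:7]1(=[O:9])CCC1.O=[N+]([O-])c1ccc([C:8]([OH:2])=[O:4])cc1`. As drawn, from left to right, this step is an oxidation of a sulfoxide to a sulfone by a peracid. The barrier is computed for the neutral sulfoxide and the neutral peracid in the gas phase, so it gives no rate, and this step alone does not show how a sulfoxide compares with its sulfide.

One partner, `O=[S:7]1CCC1`, is a ring of four atoms, one sulfur and three carbons. The other, `[O:2]=[C:8]([O:4][OH:9])c1ccc([N+](=O)[O-])cc1`, has a benzene ring with a nitro group, and on that ring stands C8, double-bonded to O2 and single-bonded to O4; O4 is joined to O9, and O9 to H9. Compare the two sides of the drawing: S7-O9 forms and H9-O2 forms, O9-O4 breaks and O9-H9 breaks, so two bonds form and two break. C8-O2 drops to a single bond and O4-C8 rises to a double bond. The drawing gives the atoms their new partners and says nothing of the sequence, so take nothing further on trust.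

For the energies, the level is B3LYP-D3(BJ)/def2-SVP in the gas phase, the energies are given in electronic energy and a barrier is counted from the complex of the two partners, unless something else is named. For the bonds, the charges are IAO charges and the bond orders are of Wiberg's kind, in the IAO basis.

Where does the transition state lie? 34% of the stretch of the path in which the bonds change lies before the transition state. And how far have the four bonds gone there? At the transition state the four forming and breaking bonds stand, on average, at 23% of their change in bond order; under 40% counts as early and over 60% as late, so it is early; the per cent of the stretch measures something else, the place on the way. Which has come further there, O9-O4 or S7-O9? At the transition state, O9-O4 is further along than S7-O9. And O9-O4 against O9-H9? O9-O4 is further along than O9-H9 at the transition state.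

What does it cost to reach that transition state? The climb comes out as a barrier of 11.9 kcal/mol in electronic energy above the complex of the two partners at B3LYP-D3(BJ)/def2-SVP in the gas phase. Beside it stands a barrier of 20.4 kcal/mol in electronic energy above the complex of the two partners at ωB97M-V/def2-TZVP//B3LYP-D3(BJ)/def2-SVP in the gas phase.

O9 is the atom to watch: on the left of the drawing it is bonded to O4 and H9, on the right to S7. How long are S7-O9 and O9-O4 at the next point, and does H9 still stand on O9? 51% into the stretch of the path in which the bonds change, the electronic energy at B3LYP-D3(BJ)/def2-SVP in the gas phase stands at 10.0 kcal/mol above the complex of the two partners; S7-O9 is 1.98 Å long (bond order 0.48), H9-O2 is 1.67 Å long (0.15), O9-H9 is 1.02 Å long (0.71), O9-O4 is 1.95 Å long (0.34).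

Do the bonds around O9 change together or one after the other? Along the path O9-O4 changes before S7-O9, and along the path S7-O9 changes before O9-H9. And H9, drawn on O9 on one side and on O2 on the other: do its two bonds go separately? Along the path H9-O2 and O9-H9 change together. Along the path the bonds change in one stage. Where, exactly, does each oxygen bond at O9 reach the middle of its change? O9-O4 is half changed at 38% of the stretch of the path in which the bonds change, and S7-O9 is half changed at 58% of that stretch.

Which oxygen holds H9 at the close of the stretch, and what remains of O9-O4? 100% into the stretch of the path in which the bonds change, the electronic energy at B3LYP-D3(BJ)/def2-SVP in the gas phase stands at 31.8 kcal/mol below the complex of the two partners; S7-O9 is 1.60 Å long (bond order 1.02), H9-O2 is 1.05 Å long (0.66), O9-H9 is 1.57 Å long (0.18), O9-O4 is 2.34 Å long (0.02). The path goes on beyond the point at 100% of that stretch: the energy there is still 32.2 kcal/mol above the minimum at the product end of the path. The calculation gives a reaction energy of -64.0 kcal/mol in electronic energy between the minima at the two ends of the path at B3LYP-D3(BJ)/def2-SVP in the gas phase. The def2-SVP basis is too small for the bonds of oxidised sulfur. This step's reaction energy is better taken from ωB97M-V/def2-TZVP, which on the same geometries gives -79.5 kcal/mol.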